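Which bonds have to be made and broken in `C[C:6](C)=[O+:4][O-:3].CC[OH:5]>>CC[O:5][C:6](C)(C)[O:4][OH:3]`?

The step drawn here, read from left to right, is an addition of the O-H bond of a single water or alcohol molecule across a carbonyl oxide, computed in the gas phase.

What stands on the left? One molecule is acetone oxide, `C[C:6](C)=[O+:4][O-:3]`. Its C6 carries two methyl groups and is drawn with a double bond to O4. O4 bears a formal positive charge, and the terminal oxygen O3 bears a formal negative charge. The other molecule is ethanol, `CC[OH:5]`, in which O5 carries an ethyl group and H5.

Which bonds are new and which are gone? Two bonds form and one breaks. C6-O5 forms, joining the ethanol oxygen to the carbon of the oxide. O5-H5 breaks, and O3-H5 forms, placing H5 on the terminal oxygen. C6-O4 drops to a single bond.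

What stands on the right? There is one neutral molecule, `CC[O:5][C:6](C)(C)[O:4][OH:3]`, a hydroperoxide with no formal charges. Its C6 now has four single bonds, and O5 links that carbon to the ethyl group.

For both reaction energies the reactant side's energy is taken off the product side's: a difference between the separate, relaxed molecules of the two sides; the class is one in which two molecules become one; geometries, harmonic frequencies and energies are all computed at B3LYP-D3(BJ)/def2-SVP in the gas phase; 298.15 K, every species an ideal gas at 1 atm.

This step has an electronic reaction energy of -43.3 kcal/mol; in free energy it stands at -27.9 kcal/mol: a correction of +15.4 kcal/mol.

By itself the entropy term is +12.8 kcal/mol: of two molecules' translation and rotation only one molecule's is left in the product; the rest of the correction, +2.6 kcal/mol, is zero-point energy and thermal enthalpy.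

Over all 22,021 computed steps in which two molecules become one, whatever their class, none larger than 28 non-hydrogen atoms, the correction has a median of +18.1 kcal/mol, and four in five lie between +16.1 kcal/mol and +19.7 kcal/mol; for a similar step of a class not counted here: add 18.1 kcal/mol to its electronic reaction energy; margin 2.0 kcal/mol. That count is mostly of cycloadditions, though, and a whole class of any kind can lie outside its margin, often at about 15 kcal/mol.

Within the class, over 95 counted steps, the correction has its median at +15.4 kcal/mol; +13.6 kcal/mol to +16.6 kcal/mol holds four of five; this step lies inside that range.

Knowing the class sharpens the estimate: add 15.4 kcal/mol to the electronic reaction energy of a further step to reach the one in free energy, margin 1.8 kcal/mol, as far as that range reaches from the median; a margin here is on the correction alone, not on the reaction energy's own accuracy.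

On this step, by the count of molecules alone, -43.3 kcal/mol plus 18.1 kcal/mol gives -25.2 kcal/mol, 2.7 kcal/mol from the computed -27.9 kcal/mol: outside the count's margin of 2.0 kcal/mol.

The class's rule on this step: -43.3 kcal/mol plus 15.4 kcal/mol gives -27.9 kcal/mol, which is the computed value to the tenth; the nearer estimate is the class's.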